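`FC1(F)C[C:5]([C:4](=[O:10])[O-:7])([N+:2](=[O:3])[O-:9])C1`

C4-C5 is the one bond I have to break, and the drawing marks no bond to be made between atoms that were apart: `FC1(F)C[C:5]([C:4](=[O:10])[O-:7])([N+:2](=[O:3])[O-:9])C1>>[O:10]=[C:4]=[O:7].FC1(F)C[C:5](=[N+:2]([O-:3])[O-:9])C1`.

The step drawn here, read from left to right, is a loss of carbon dioxide from a nitroacetate anion.

I read the reactant `[O:10]=[C:4]([O-:7])[C:5]1([N+:2](=[O:3])[O-:9])CC(F)(F)C1` atom by atom. C5 is a carbon of a four-membered ring. The carbon across the ring from C5 carries two fluorines. C5 also carries two groups outside the ring. One is the carboxylate, with C4 bonded to O10 and O7. The other is the nitro group, with N2 bonded to O3 and O9. So C5 has four bonds, all to atoms other than hydrogen.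

For the numbers on these bonds, the charges are IAO charges and the bond orders are of Wiberg's kind, in the IAO basis.

Now the right side of the arrow. C4 leaves with O10 and O7 as `[O:10]=[C:4]=[O:7]`, and C4-O7 rises to a double bond. The ring remains in `[O-:3][N+:2]([O-:9])=[C:5]1CC(F)(F)C1`, where C5-N2 rises to a double bond and N2-O3 drops to a single bond. I count formal charges too. On the left, O7 and O9 are negative and N2 is positive. On the right, O3 and O9 are negative and N2 is positive, and the carbon dioxide is neutral. The negative formal charge on O7 is gone, and a new one stands on O3.

For the climb, energies are given in electronic energy at B3LYP-D3(BJ)/ma-def2-SVP (with p functions on hydrogen) in a conductor-like polarizable continuum model of water and a barrier is counted from the minimum at the reactant end of the path, unless something else is named; the geometries were optimised in that medium too.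

I walk the path from the reactant end. C4-C5 is the bond to watch. Where does it reach the midpoint of its change? C4-C5 reaches half of its change at 47% of the stretch of the path in which the bonds change. What do C4-C5 and the energy stand at there? Once 47% of the stretch of the path in which the bonds change lies behind, the electronic energy at B3LYP-D3(BJ)/ma-def2-SVP (with p functions on hydrogen) in a conductor-like polarizable continuum model of water has come to 13.1 kcal/mol above the minimum at the reactant end of the path; C4-C5 measures 2.07 Å (bond order 0.42).

Where does the transition state lie? 70% of the stretch of the path in which the bonds change lies before the transition state. What does C4-C5 measure at that spot? Once 70% of the stretch of the path in which the bonds change lies behind, the electronic energy at B3LYP-D3(BJ)/ma-def2-SVP (with p functions on hydrogen) in a conductor-like polarizable continuum model of water has come to 15.3 kcal/mol above the minimum at the reactant end of the path; C4-C5 measures 2.31 Å (bond order 0.20).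

How high is the saddle point? The climb comes out as a barrier that comes to 15.3 kcal/mol above the minimum at the reactant end of the path, in electronic energy at B3LYP-D3(BJ)/ma-def2-SVP (with p functions on hydrogen) in a conductor-like polarizable continuum model of water. Beside it stands a barrier that comes to 19.1 kcal/mol above the minimum at the reactant end of the path, in electronic energy at ωB97M-V/def2-TZVP//B3LYP-D3(BJ)/ma-def2-SVP (with p functions on hydrogen) in a conductor-like polarizable continuum model of water.

How far has the bond change come at that saddle point? Judged by how far the bond change has come at the transition state, 77% (under 40% early, over 60% late), the transition state is late; the per cent of the stretch says where it lies on the way, which is another measure. The path runs in one stage.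

I look at C4-C5 once more. Once 96% of the stretch of the path in which the bonds change lies behind, the electronic energy at B3LYP-D3(BJ)/ma-def2-SVP (with p functions on hydrogen) in a conductor-like polarizable continuum model of water has come to 13.7 kcal/mol above the minimum at the reactant end of the path; C4-C5 measures 2.58 Å (bond order 0.06).

The point at 96% of that stretch is not the path's end: its energy stands 2.5 kcal/mol above the minimum at the product end of the path. The step carries a reaction energy that comes to 11.2 kcal/mol between the minima at the two ends of the path, in electronic energy at B3LYP-D3(BJ)/ma-def2-SVP (with p functions on hydrogen) in a conductor-like polarizable continuum model of water.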